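`CO[C:5](=[CH2:2])[O:7][CH2:6]/[CH:3]=[CH:1]/C#N`

A: C2-C1 forms and O7-C6 breaks. That is what has to happen in `CO[C:5](=[CH2:2])[O:7][CH2:6]/[CH:3]=[CH:1]/C#N` on its way to `CO[C:5]([CH2:2][C@H:1](C#N)[CH:3]=[CH2:6])=[O:7]`.

B: And the four bonds between those two?

A: C5-O7 rises to a double bond, and C6-C3 rises to a double bond. C2-C5 drops to a single bond, and C3-C1 drops to a single bond. The cyano group stays on C1, the methoxy group on C5.

B: What shape does the saddle point take?

A: The reacting atoms form a ring of six atoms there, a chair. The geometry was found at B3LYP-D3(BJ)/def2-SVP in the gas phase. All other levels are single points on the structures optimised in that way.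

B: Then two things are open. How high is the barrier at the level of the geometry, and what does each other level do to it? Give me your convention before any energy.

A: Here it is: what follows is electronic energy at B3LYP-D3(BJ)/def2-SVP in the gas phase wherever nothing else is named, with each barrier counted from the reactant at its lowest located minimum.

B: Begin with the shifts, one functional after another.

A: For the two levels that share the next functional: set against B3LYP-D3(BJ)/def2-SVP, M06-2X/6-31G(d)//B3LYP-D3(BJ)/def2-SVP raises the barrier, counted from the reactant at its lowest located minimum, by 5.6 kcal/mol, both in electronic energy in the gas phase.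

B: And its partner?

A: There, set against B3LYP-D3(BJ)/def2-SVP, M06-2X/def2-TZVP//B3LYP-D3(BJ)/def2-SVP raises the barrier, counted from the reactant at its lowest located minimum, by 6.4 kcal/mol, both in electronic energy in the gas phase.

B: Now the three levels of the remaining family.

A: I take them by basis set, and set against B3LYP-D3(BJ)/def2-SVP, ωB97X-D/def2-SVP//B3LYP-D3(BJ)/def2-SVP raises the barrier, counted from the reactant at its lowest located minimum, by 6.8 kcal/mol, both in electronic energy in the gas phase.

B: Go on.

A: For the next one, set against B3LYP-D3(BJ)/def2-SVP, ωB97X-D/6-311+G(d,p)//B3LYP-D3(BJ)/def2-SVP raises the barrier, counted from the reactant at its lowest located minimum, by 4.4 kcal/mol, both in electronic energy in the gas phase.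

B: One is left.

A: Finally, set against B3LYP-D3(BJ)/def2-SVP, ωB97X-D/def2-TZVP//B3LYP-D3(BJ)/def2-SVP raises the barrier, counted from the reactant at its lowest located minimum, by 5.4 kcal/mol, both in electronic energy in the gas phase.

B: What about the heights themselves?

A: Side by side, the barrier in electronic energy above the reactant at its lowest located minimum in the gas phase, always with the saddle point and the minima on both sides as optimised at B3LYP-D3(BJ)/def2-SVP, comes to 21.7 kcal/mol at B3LYP-D3(BJ)/def2-SVP, 27.3 kcal/mol at M06-2X/6-31G(d), 28.0 kcal/mol at M06-2X/def2-TZVP, 26.1 kcal/mol at ωB97X-D/6-311+G(d,p), 28.5 kcal/mol at ωB97X-D/def2-SVP and 27.1 kcal/mol at ωB97X-D/def2-TZVP.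

B: What does the step give back once the chair is passed?

A: The level of the geometry has a -30.4 kcal/mol reaction energy in electronic energy between the separate, relaxed molecules of the two sides at B3LYP-D3(BJ)/def2-SVP in the gas phase.

B: And the single points, in the order used for the shifts?

A: For the pair of levels, the computed values are a -31.0 kcal/mol reaction energy in electronic energy between the separate, relaxed molecules of the two sides at M06-2X/6-31G(d)//B3LYP-D3(BJ)/def2-SVP in the gas phase and a -30.0 kcal/mol reaction energy in electronic energy between the separate, relaxed molecules of the two sides at M06-2X/def2-TZVP//B3LYP-D3(BJ)/def2-SVP in the gas phase.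

B: Then the family of three.

A: The calculation finds a -33.0 kcal/mol reaction energy in electronic energy between the separate, relaxed molecules of the two sides at ωB97X-D/def2-SVP//B3LYP-D3(BJ)/def2-SVP in the gas phase, a -34.7 kcal/mol reaction energy in electronic energy between the separate, relaxed molecules of the two sides at ωB97X-D/6-311+G(d,p)//B3LYP-D3(BJ)/def2-SVP in the gas phase and a -33.3 kcal/mol reaction energy in electronic energy between the separate, relaxed molecules of the two sides at ωB97X-D/def2-TZVP//B3LYP-D3(BJ)/def2-SVP in the gas phase.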